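What could the forecaster see? It had the structures, the bonds that change, the level, the medium and the question. It had no number from the calculation. I start from the same place, with the reaction as drawn: `CCOc1cccc[n:5]1.C1C[CH:2]([Br:3])C1>>CCOc1cccc[n+:5]1[CH:2]1CCC1.[Br-:3]`.

As drawn, from left to right, this step is a Menshutkin-type alkylation of an azine at nitrogen by an alkyl halide.

Partner A is `CCOc1cccc[n:5]1`, which bears N5, and partner B is `[Br:3][CH:2]1CCC1`, which bears C2 and Br3.

I read the drawing. Partner A is a six-membered ring with one nitrogen, N5. An ethoxy group stands on the ring carbon next to N5. Partner B is a four-membered ring of carbons. C2 is one of those ring carbons, and it carries Br3. On the right, N5 bears the four-membered ring and a positive charge. Bromide stands apart as an anion. So one bond forms, N5-C2, and one breaks, C2-Br3. The left side is neutral. The right side is a cation and an anion.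

Now the forecaster's path. The forecaster reasoned that a secondary carbon would push the barrier upward. It argued that the four-membered ring at C2 would add to that handicap. It expected the ethoxy group beside N5 to help a little and to get in the way a little. The forecaster judged bromide a good leaving group. The forecaster concluded with one figure for the barrier. It assumed that the products would lie level with the reactants at best or probably somewhat above them. It reasoned that the transition state should therefore lie late. The forecaster expected N5-C2 to be well formed there and C2-Br3 to be considerably stretched. It guessed a length for each.

I leave the forecast and take up the calculation. Orbitals come next. Partner A has the HOMO of partner A at -6.7 eV at B3LYP-D3(BJ)/ma-def2-SVP (with p functions on hydrogen). Partner B has the LUMO of partner B at -0.5 eV at B3LYP-D3(BJ)/ma-def2-SVP (with p functions on hydrogen). The other pairing uses the HOMO of partner B at -7.7 eV at B3LYP-D3(BJ)/ma-def2-SVP (with p functions on hydrogen) and the LUMO of partner A at -1.1 eV at B3LYP-D3(BJ)/ma-def2-SVP (with p functions on hydrogen). The gap from the HOMO of partner A to the LUMO of partner B at B3LYP-D3(BJ)/ma-def2-SVP (with p functions on hydrogen), 6.2 eV, is smaller than the gap from the HOMO of partner B to the LUMO of partner A at B3LYP-D3(BJ)/ma-def2-SVP (with p functions on hydrogen), 6.5 eV.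

Now the climb. Barriers are counted from the separated molecules; unless something else is named they are given in free energy (low modes after Grimme, 1 atm), in a conductor-like polarizable continuum model of acetonitrile, at M06-2X/def2-TZVP//B3LYP-D3(BJ)/ma-def2-SVP (with p functions on hydrogen); the geometries were optimised in that medium too. What does the surrounding medium do to it? Going from the gas phase to a conductor-like polarizable continuum model of acetonitrile at B3LYP-D3(BJ)/ma-def2-SVP (with p functions on hydrogen), both on the geometries optimised in a conductor-like polarizable continuum model of acetonitrile, in electronic energy, lowers the barrier, counted from the separated molecules, by 9.8 kcal/mol. I check a second medium. Going from the gas phase to a conductor-like polarizable continuum model of dichloromethane at B3LYP-D3(BJ)/ma-def2-SVP (with p functions on hydrogen), both on the geometries optimised in a conductor-like polarizable continuum model of acetonitrile, in electronic energy, lowers the barrier, counted from the separated molecules, by 8.6 kcal/mol. I check a third. Going from the gas phase to a conductor-like polarizable continuum model of water at B3LYP-D3(BJ)/ma-def2-SVP (with p functions on hydrogen), both on the geometries optimised in a conductor-like polarizable continuum model of acetonitrile, in electronic energy, lowers the barrier, counted from the separated molecules, by 10.0 kcal/mol. Next come the heights themselves. On the geometries optimised at B3LYP-D3(BJ)/ma-def2-SVP (with p functions on hydrogen), the saddle point's and those of the minima on both sides, the barrier in free energy (low modes after Grimme, 1 atm) above the separated molecules in a conductor-like polarizable continuum model of acetonitrile comes to 29.6 kcal/mol at B3LYP-D3(BJ)/ma-def2-SVP (with p functions on hydrogen), 31.2 kcal/mol at B3LYP-D3(BJ)/def2-TZVP, 35.4 kcal/mol at PBE0-D3(BJ)/def2-TZVP, 36.0 kcal/mol at ωB97X-D/def2-TZVP and 37.0 kcal/mol at M06-2X/def2-TZVP. The blind forecast of 30.0 kcal/mol for the barrier in free energy (low modes after Grimme, 1 atm) above the separated molecules at M06-2X/def2-TZVP//B3LYP-D3(BJ)/ma-def2-SVP (with p functions on hydrogen) in a conductor-like polarizable continuum model of acetonitrile lies 7.0 kcal/mol under the calculated value.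

The geometry of the saddle point is my next stop. For the new bond I have N5-C2 measuring 1.48 Å at the product end of the path and N5-C2 measuring 2.37 Å at the transition state. The forecast of 2.02 Å for N5-C2 is 0.35 Å shorter than the calculated value. The bond to bromine comes next. For it I have C2-Br3 measuring 1.99 Å at the reactant end of the path and C2-Br3 measuring 2.66 Å at the transition state. The forecast of 2.50 Å for C2-Br3 is 0.16 Å shorter than the calculated value.

Bond orders are my other gauge. The bond orders are of Wiberg's kind, in the IAO basis and the charges are IAO charges, at B3LYP-D3(BJ)/ma-def2-SVP (with p functions on hydrogen). How far has each bond travelled? I find a bond order of 0.22 for N5-C2 at the transition state and a bond order of 0.38 for C2-Br3. N5-C2 has covered 24% of the way to its product bond order, and C2-Br3 has covered 60% of the way to its product bond order. On average the two forming and breaking bonds stand at 42% of their change in bond order. That brings me to the look of the saddle point. The blind forecast that the transition state would be late does not hold: the transition state is central.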